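What happens to the bonds in `c1coc([N+:1](=[CH2:10])[CH-:2][C:8]2=[C:7]([CH3:6])CCC2)c1>>c1coc([N:1]([CH3:10])/[CH:2]=[C:8]2/CCC[C:7]2=[CH2:6])c1`, and how far does its barrier depend on the kind of calculation?

H6-C10 forms and H6-C6 breaks: the hydrogen H6 passes from carbon C6 to carbon C10. The step drawn here, read from left to right, is a [1,6] shift of hydrogen from a methyl group, cis to the dipole on the far carbon of the vinyl group, to the methylene end of a vinyl azomethine ylide, giving an N-methyl-1-aminodiene. In the reactant, N1 carries the positive formal charge and has three neighbours: a furan ring, joined through the ring carbon next to its oxygen; the methylene carbon C10, joined by a double bond; and C2, joined by a single bond. C2 carries the negative formal charge, bears one hydrogen and is bonded to C8. C8 and C7 are the two alkene carbons of a cyclopentene ring, and C7 bears the methyl carbon C6, which holds H6. In the product, `[CH2:6]=[C:7]1CCC/[C:8]1=[CH:2]/[N:1]([CH3:10])c1ccco1`, both formal charges are gone, and N1 is a neutral nitrogen bearing the new methyl group built on C10. N1-C10 drops to a single bond, C8-C2 rises to a double bond, C7-C8 drops to a single bond, and C6-C7 rises to a double bond. C7 now bears a methylene end outside the ring.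

Counted from the reactant at its lowest located minimum: electronic energies, gas phase, geometries from B3LYP-D3(BJ)/def2-SVP throughout. From B3LYP/def2-SVP to B3LYP-D3(BJ)/def2-SVP this step's barrier goes from 2.9 kcal/mol to 2.3 kcal/mol: by -0.6 kcal/mol. Eight of ten of the 127 steps of its class computed alike show a move between -2.2 kcal/mol and -0.2 kcal/mol, with a median of -1.5 kcal/mol: this step lies inside that span. What carries over to a next step computed alike is the barrier at B3LYP/def2-SVP plus the class's median, with an allowance of 1.3 kcal/mol, as an estimate of the barrier at B3LYP-D3(BJ)/def2-SVP: among the steps counted the allowance covered eight of ten or more. This step's own barriers, 2.9 kcal/mol at B3LYP/def2-SVP and 2.3 kcal/mol at B3LYP-D3(BJ)/def2-SVP, differ by 0.6 kcal/mol; after the median is added the sum, 1.4 kcal/mol, stands 0.9 kcal/mol away, within the allowance; here the barrier at B3LYP/def2-SVP taken as it is lies nearer than the sum. This step is itself among the 127 steps counted.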